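In `C[C:4](C)=[N:1][C@@H:2](N)[NH:3]C>>C[C:4](C)(/[N:1]=[CH:2]/N)[NH:3]C` the bonds to reckon with are N3-C4, which has to be made, and C2-N3, which has to be broken. A carbon-nitrogen bond forms, a carbon-nitrogen bond breaks, a carbon-nitrogen single bond becomes a double bond and a carbon-nitrogen double bond becomes a single bond: this step and the other members of its class, steps that start from one molecule, taken from a public data set and computed anew, share this pattern of bonds. The sorting looks at the changing bonds and at which of them share an atom, at nothing beyond in the molecule; the members hold up to 10 non-hydrogen atoms.

The starting molecule is an open chain. C2 is a saturated carbon carrying one hydrogen and three nitrogens: N1, N3 and a free amino group. As drawn, it is a stereocentre. N3 carries one hydrogen and a methyl group. N1 has no hydrogen and is joined by a double bond to C4, and C4 carries two methyl groups. The chain therefore runs from C2 through N1 to C4, with N3 attached at the C2 end. To get from the one structure to the other, N3 has to give up C2 and take C4, the carbon on the far side of N1, as its new partner. At the saddle point N1, C2, N3 and C4 form a ring of four atoms. C4-N1 drops to a single bond, and C2-N1 rises to a double bond. In the product C4 is a saturated carbon bearing N3 and N1 beside its two methyl groups, while C2 bears one hydrogen and the amino group beside its double bond to N1, and the stereocentre at C2 is gone.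

One level throughout, B3LYP-D3(BJ)/def2-SVP, gas phase, geometries and harmonic frequencies included; in this class one molecule passes through the saddle point; each barrier is taken from the minimum at the reactant end of the path. To the electronic barrier is added the change in zero-point energy, the energy that a molecule's vibrations keep even at absolute zero. -1.6 kcal/mol: that is the correction of this step, whose barrier is 49.5 kcal/mol in electronic energy and 47.9 kcal/mol with zero-point energy. 99 steps counted for the class: a median correction of -1.6 kcal/mol, four in five between -2.5 kcal/mol and -0.8 kcal/mol; this step's correction lies inside that range. The rule to carry over: electronic barrier less 1.6 kcal/mol gives the barrier with zero-point energy, within 0.9 kcal/mol for at least four in five counted steps. Checked on this step itself: 47.9 kcal/mol from the rule, 47.9 kcal/mol from the calculation, a distance of 0.0 kcal/mol, inside the margin.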